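`C[N+:4](=[CH2:3])[N-:7]C(=O)C(F)(F)F.CC(=O)[C:1](C)=[CH2:5]>>CC(=O)[C@@:1]1(C)[N:7](C(=O)C(F)(F)F)[N:4](C)[CH2:3][CH2:5]1`

`C[N+:4](=[CH2:3])[N-:7]C(=O)C(F)(F)F.CS(=O)(=O)[C:1](C)=[CH2:5]>>CS(=O)(=O)[C@:1]1(C)[N:7](C(=O)C(F)(F)F)[N:4](C)[CH2:3][CH2:5]1`

As drawn, from left to right, either reaction is a 1,3-dipolar cycloaddition of an azomethine imine to an alkene.

The acetyl member and the methylsulfonyl member share one azomethine imine, `[CH2:3]=[N+:4](C)[N-:7]C(=O)C(F)(F)F`, whose reacting chain runs C3, N4, N7. C3 is a methylene carbon joined by a double bond to N4, which carries a methyl group and a formal positive charge. N7, bonded to N4, carries a formal negative charge and a trifluoroacetyl group. The partner in each member is an alkene with a methylene end, C5, doubly bonded to C1, and C1 also carries a methyl group. In both members two bonds form, C3-C5 and N7-C1, and no bond breaks: C3-N4 drops to a single bond, and C5-C1 drops to a single bond. The one group that is changed sits on C1, an atom of the new bond N7-C1. The acetyl member has an acetyl group there, attached through its carbonyl carbon; the methylsulfonyl member has a methylsulfonyl group, attached through sulfur. Each product holds a five-membered ring with two neighbouring nitrogen atoms and no formal charges. The ring runs C1, N7, N4, C3, C5 and back to C1. N4 bears its methyl group and N7 its trifluoroacetyl group, C3 and C5 are methylene groups, and C1 is a stereocentre bonded to N7, C5, a methyl group and the changed group.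

A barrier means, for both members, the height above the separated molecules; both levels use one set of geometries, optimised at B3LYP-D3(BJ)/def2-SVP; every barrier below is an electronic energy in the gas phase; two barriers that lie 1.0 kcal/mol or less apart count as too close to call. The members are compared by their exo transition states, and the endo ones are left out.

At M06-2X/def2-TZVP the calculation gives 13.9 kcal/mol for the acetyl member and 15.0 kcal/mol for the methylsulfonyl member; between the two lies a gap of 1.1 kcal/mol, the acetyl member being the lower.

At ωB97M-V/def2-TZVP, the acetyl member has a barrier of 12.7 kcal/mol and the methylsulfonyl member one of 13.3 kcal/mol; the gap, 0.6 kcal/mol, is too close to call.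

Going from M06-2X/def2-TZVP to ωB97M-V/def2-TZVP, the barrier of the acetyl member moves by -1.2 kcal/mol, that of the methylsulfonyl member by -1.7 kcal/mol: the gap (the methylsulfonyl member's barrier less the acetyl member's) goes from +1.1 kcal/mol to +0.6 kcal/mol and so moves by 0.5 kcal/mol.

Across 242 counted pairs of 267 reactions in this class, 0.7 kcal/mol is the median size of a barrier's move and 0.2 kcal/mol that of a gap's; eight of ten gaps move by 0.4 kcal/mol or less; 189 of the pairs have a gap that is called at M06-2X/def2-TZVP: at ωB97M-V/def2-TZVP the order is kept in 182 of these, turned round in none and too close to call in 7; the class's count takes in this pair too.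

With a further pair of the class in view, carry the gap over from M06-2X/def2-TZVP to ωB97M-V/def2-TZVP unchanged and allow 0.4 kcal/mol, which covers eight cases of ten; a barrier by itself moves by 0.7 kcal/mol in the median, at least twice as far as a gap (0.2 kcal/mol); none of these numbers says how accurate either level is.

Worked on this pair: a move of 0.5 kcal/mol, beyond the allowance of 0.4 kcal/mol; and the order that is called at M06-2X/def2-TZVP cannot be called at ωB97M-V/def2-TZVP.

How often such an estimate holds was counted on some computed cases of the class; for further cases it may hold less often.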